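Start with the bonds that form and break, in a ruthenium hydride meeting a ketone that has a pyridone ring on the neighbouring carbon: `CC1(C)Oc2ccc(C#N)cc2[C@@H](n2ccccc2=[O:7])[C:6]1=[O:1].[RuH:5]<-1<-2<-3<-4<-5<-6([N](S(=O)(=O)C)CC[NH2:4]6)<-[c]6(C)[cH]1[c]5([cH]2[c]4(C)[cH]36)C>>CC1(C)Oc2ccc(C#N)cc2[C@@H](n2ccccc2=[O:7])[C@H:6]1[OH:1].[Ru:5]1<-2<-3<-4<-5<-6([N](CC[NH:4]1)S(=O)(=O)C)<-[c]1(C)[cH]2[c]3([cH]4[c]5([cH]61)C)C`

By the drawing, C6-H5 and O1-H4a form, and Ru5-H5 and N4-H4a break. What happens here is a transfer of two hydrogens, one from ruthenium and one from nitrogen, to a carbonyl group. The ligands on Ru5 at the start include mesitylene and a mesylated ethylenediamine. Ruthenium carries H5 and N4, and N4 carries H4b and H4a. Coordinates and energies come from OrbMol v2, which is a neural network potential. The two drawn molecules form one complex at the start and at the end. The remaining steps of the cycle were left out. On the ketone side, O1 sits on C6, and C6 lies in a ring that also holds a ring oxygen, a dimethyl carbon and a fused benzene ring with a cyano group. The pyridone is attached through its nitrogen, and its carbonyl oxygen is O7.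

The forecaster saw the structures, the type of step, the method and a remark on the start, but no number. The forecaster judged that H5 and H4a would travel in one concerted, asynchronous step through a cyclic arrangement, with the hydride leading and the proton following as O1 gained charge. It reasoned that the mesitylene kept the metal electron-rich and H5 hydridic, while the mesyl group made H4a more acidic and helped stabilise the amido product through nitrogen-to-metal donation. It judged the ketone activated by the ring oxygen and the pyridone-bearing carbon, although the neighbouring quaternary and tertiary centres crowded the approach. It expected a hydrogen bond from H4b to O7 to lower the starting minimum and add slightly to the barrier, unless that contact persisted at the transition state. It reasoned that the metal's loss of its saturated environment would leave the step slightly uphill, offset by the new bonds to carbon and oxygen and by hydrogen bonding from the alcohol to the amido nitrogen. It also expected C6-H5 to remain long and Ru5-H5 to be only modestly stretched at the transition state.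

Now the calculation, hydride side first. C6-H5 is 1.52 Å at the top of the barrier, and at the top of the barrier Ru5-H5 reads 1.72 Å. The forecast of 1.55 Å for C6-H5 at the transition state turned out 0.03 Å too long, and the guess of 1.72 Å for Ru5-H5 at the saddle point met the computed value. Next comes the proton side. O1-H4a is 1.81 Å at the top of the barrier, and at the top of the barrier N4-H4a comes to 1.03 Å. At this saddle point the hydride is in motion, and the proton is still on nitrogen. A stop on the way, at an ion pair in which only the hydride has moved, is not ruled out by this method, and it would mean a second saddle point. The rest of the moving ring comes next. O1-C6 measures 1.25 Å at the top of the barrier, and Ru5-N4 is 2.13 Å at the top of the barrier. The angle Ru5-H5-C6 measures 148° at the top of the barrier, and the angle N4-H4a-O1 is 151° at the top of the barrier. Then follow the spare hydrogen on N4 and the pyridone oxygen. H4b···O7 is 2.2 Å in the starting form, 3.7 Å at the top of the barrier and 4.6 Å in the final form. No bond lengths are given for the start and the end, as too few were checked.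

On to the energies. OrbMol v2 was fitted to ωB97M-V/def2-TZVPD, and a small network taught at that level on similar steps corrected the electronic energies. Zero-point energy is left out of the electronic energies, while a hydrogen moves in this step. Gas-phase electronic energy is meant, measured from the first minimum. The step carries an 11.3 kcal/mol barrier, with 14.3 kcal/mol for the reverse step. Only one starting conformer and arrangement of the partners was followed. The second minimum sits 3.0 kcal/mol below the first. Last, the verdicts on both energies. The guess for the barrier, 10.0 kcal/mol, lay 1.3 kcal/mol too low, and the forecast of 2.0 kcal/mol for end minus start ended up 5.0 kcal/mol too high.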